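Let us put the drawn structures on the board: `C1(=O)/C([C@@H]([CH2:7]C1)CC(OC)=O)=C/C1CCCCC1.c1ccc2c(c1)C([N:4](C2=O)[O:2])=O>>COC(C[C@@H]1[CH:7]CC(/C1=C/C1CCCCC1)=O)=O.c1cc2c(cc1)C([N:4]([OH:2])C2=O)=O`. On the left stands the substrate, a five-membered ring with a ketone, an exocyclic alkene that carries a cyclohexyl group, and a side chain that ends in a methyl ester. C7 is a ring methylene, and it bears H7. Beside the substrate we draw the phthalimide oxyl, with O2 on N4. On the right, the former H7 sits on O2 and C7 carries the unpaired electron. So C7-H7 breaks and H7-O2 forms. In kind, the step is a hydrogen atom transfer to the phthalimide N-oxyl radical.

The forecaster was shown the structures, the bonds that change, the method and what was asked, but no number. The forecaster judged C7 to be an ordinary secondary ring carbon, neither allylic nor alpha to the ketone. The radical at C7 would then get no delocalisation. The forecaster thought the ketone one carbon further along would pull electron density from the C7-H7 bond and slightly disfavour attack by an electrophilic oxygen. The forecaster assumed the new oxygen-hydrogen bond to be weaker than a secondary carbon-hydrogen bond, so the step should be endothermic. That cost should move the transition state toward the product side, with H7 closer to O2 than to C7 and both bonds stretched. The forecaster concluded that the barrier should contain the endothermicity plus an intrinsic part.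

Now we need energies on the board. From this line on, gas-phase electronic energy is meant, measured from the partners' complex. OrbMol v2 (a neural network potential) yielded the energies and geometries. The potential approximates ωB97M-V/def2-TZVPD. A small network taught on similar steps at the potential's target DFT level corrected the electronic energies.

How high is this step? The computation returns a barrier of 26.0 kcal/mol. The blind guess of 18.0 kcal/mol for the barrier turned out 8.0 kcal/mol too low. Across the step we also write down a reaction energy of 16.5 kcal/mol between the minima at either end, with the products still together as one complex. Just one starting conformer and arrangement of the partners was followed.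

Next we look at the bond that breaks. We note C7-H7 of length 1.09 Å at the reactant end, and beside it C7-H7 measuring 1.33 Å at the saddle point. The guess of 1.33 Å for C7-H7 came out right to the printed digit.

What do we see around O2 in the three pictures? We have N4-O2 of length 1.25 Å at the start of the path, N4-O2 measuring 1.33 Å at the saddle point and N4-O2 measuring 1.37 Å at the product end.

That leaves the bond that forms. We write down H7-O2 measuring 0.98 Å at the path's product end, and beside it H7-O2 measuring 1.21 Å in the transition state. The guess of 1.17 Å for H7-O2 turned out 0.04 Å too short. Zero-point energy is not part of the electronic energies, while a hydrogen moves in this step.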